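Study notes on one step, for later: `C[C:7](C)=[S+:8][O-:3].c1ccc(C[C:9]#[CH:1])nc1>>C[C:7]1(C)[S:8][O:3][C:9](Cc2ccccn2)=[CH:1]1`.

Bonds to track: C7-C1 forms and O3-C9 forms, and the drawing shows no bond breaking outright. C7-S8 drops to a single bond. C1-C9 is drawn triple on the left and double on the right. S8-O3 is drawn single on both sides. Going round the new ring, I read C7, S8, O3, C9 and C1, so five atoms, closed by the two new bonds. C7 keeps its two methyl groups and C1 keeps its hydrogen. C9 keeps the methylene that links it to the pyridine ring, and that ring stays outside the new one. On the left S8 carries a formal positive charge and O3 a formal negative one; on the right neither atom is charged.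

As drawn, from left to right, this step is a 1,3-dipolar cycloaddition of a sulfine (a thiocarbonyl oxide) to an alkyne.

What I want straight for later is what the word barrier means for this one saddle point. How high is it? From which zero is it counted? How far does the number move when the level changes on the same geometries? And what does a continuum medium do to it?

The convention for these notes: unless something else is named, an energy here is an electronic energy at ωB97M-V/def2-TZVP on geometries from B3LYP-D3(BJ)/def2-SVP in the gas phase, and a barrier is counted from the separated molecules. The reference figure for this saddle point is a barrier in electronic energy above the separated molecules at ωB97M-V/def2-TZVP//B3LYP-D3(BJ)/def2-SVP in the gas phase that comes to 23.0 kcal/mol.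

Now the zero. The two separate molecules are one start. The two partners sitting together as a complex are another. Seen from that complex, the same saddle point has a barrier in electronic energy above the complex of the two partners at ωB97M-V/def2-TZVP//B3LYP-D3(BJ)/def2-SVP in the gas phase that comes to 28.4 kcal/mol. How far apart do the two zeros lie at the level of the geometries themselves? Counted from the complex of the two partners the barrier in electronic energy at B3LYP-D3(BJ)/def2-SVP in the gas phase is 9.3 kcal/mol higher than counted from the separated molecules. The depth of the complex is no sharp number here: in a double-zeta basis close partners borrow each other's basis functions, and that lowers both the complex and the transition state by a few kcal/mol against the separated molecules.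

Next comes the level. The geometries stay put, and only the energy evaluated on them changes. On the geometries optimised at B3LYP-D3(BJ)/def2-SVP, the saddle point's and those of the minima on both sides, the barrier in electronic energy above the separated molecules in the gas phase comes to 11.8 kcal/mol at B3LYP-D3(BJ)/def2-SVP, 17.9 kcal/mol at M06-2X/6-311+G(d,p), 15.7 kcal/mol at M06-2X/6-31G(d), 11.8 kcal/mol at PBE0-D3(BJ)/def2-SVP and 23.0 kcal/mol at ωB97M-V/def2-TZVP.

Now the shifts against the level that made the geometries, one at a time. Set against B3LYP-D3(BJ)/def2-SVP, M06-2X/6-311+G(d,p)//B3LYP-D3(BJ)/def2-SVP raises the barrier, counted from the separated molecules, by 6.1 kcal/mol, both in electronic energy in the gas phase. Set against B3LYP-D3(BJ)/def2-SVP, M06-2X/6-31G(d)//B3LYP-D3(BJ)/def2-SVP raises the barrier, counted from the separated molecules, by 3.9 kcal/mol, both in electronic energy in the gas phase. Set against B3LYP-D3(BJ)/def2-SVP, PBE0-D3(BJ)/def2-SVP//B3LYP-D3(BJ)/def2-SVP moves the barrier, counted from the separated molecules, by 0.0 kcal/mol, which counts as about the same, both in electronic energy in the gas phase.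

Last come the continuum media, two models for each of two solvents. Going from the gas phase to a conductor-like polarizable continuum model of acetonitrile at B3LYP-D3(BJ)/def2-SVP, in electronic energy, raises the barrier, counted from the separated molecules, by 3.5 kcal/mol. Going from the gas phase to the SMD (solvation model based on density) continuum model of acetonitrile at B3LYP-D3(BJ)/def2-SVP, in electronic energy, raises the barrier, counted from the separated molecules, by 3.1 kcal/mol. Going from the gas phase to a conductor-like polarizable continuum model of toluene at B3LYP-D3(BJ)/def2-SVP, in electronic energy, raises the barrier, counted from the separated molecules, by 1.9 kcal/mol. Going from the gas phase to the SMD (solvation model based on density) continuum model of toluene at B3LYP-D3(BJ)/def2-SVP, in electronic energy, raises the barrier, counted from the separated molecules, by 2.0 kcal/mol.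

That leaves where the step leads, with the five-membered ring closed. The step shows a reaction energy of -43.6 kcal/mol in electronic energy between the minima at the two ends of the path at ωB97M-V/def2-TZVP//B3LYP-D3(BJ)/def2-SVP in the gas phase. The path has a reaction energy of -51.5 kcal/mol in electronic energy between the minima at the two ends of the path at B3LYP-D3(BJ)/def2-SVP in the gas phase.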